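`[Rh+2:4]<-1<-2<-3<-4([O:1]C(C(C)(C)C)=[O:2])(<-[c]5(C)[c]1(C)[c-]2([c]3([c]45C)C)C)<-[n:3]1c(ccc2c1sc(C(Nc1ccncc1)=O)c2)-c1[cH:5]ccs1`

A: The organic partner is a thienopyridine, held on rhodium Rh4 through its ring nitrogen N3. The carbon beside N3 carries a separate thiophene ring, and the fused thiophene carries an amide whose nitrogen leads to a pyridine ring. `[Rh+2:4]<-1<-2<-3<-4([O:1]C(C(C)(C)C)=[O:2])(<-[c]5(C)[c]1(C)[c-]2([c]3([c]45C)C)C)<-[n:3]1c(ccc2c1sc(C(Nc1ccncc1)=O)c2)-c1[cH:5]ccs1>>[Rh+2:4]<-1<-2<-3<-4<-5(<-[c-]6([c]1([c]2(C)[c]4(C)[c]36C)C)C)([c:5]1c(scc1)-c1[n:3]5c2sc(C(=O)Nc3ccncc3)cc2cc1)<-[O:1]=C(C(C)(C)C)[OH:2]`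

B: The change drawn is a metalation of an aromatic carbon by rhodium, with the proton passed to a bound carboxylate.

A: What sits on the metal besides N3?

B: At the start Rh4 holds pentamethylcyclopentadienyl and pivalate. The pivalate holds on through O1, and its other oxygen, O2, has no bond to Rh4 in the drawing. The amide and its pyridine ring lie at the far end of the organic partner, with no bond to the metal.

A: Which atoms move?

B: In the drawing Rh4-C5 and H5-O2 form while C5-H5 breaks. C5 belongs to the separate thiophene, next to the carbon that joins that ring to the pyridine part. In the end drawing, Rh4, N3 and C5 belong to one new ring, and the pivalate has become pivalic acid, still on Rh4 through O1.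

A: Where do the geometries come from?

B: The origin of energies and geometries is a neural network potential named OrbMol v2.

A: What charge does the whole carry?

B: The whole is a cation with one charge, computed without a counterion.

A: Which form of the pivalate stands at the start?

B: The start is the form with one arm of the carboxylate free, and the cost of getting there from the chelate is left out.

A: How far does C5 stand from the metal?

B: At the start C5 is within reach of Rh4, a contact that is not drawn. Rh4-C5 is 2.62 Å at the start, 2.23 Å at the transition state and 2.04 Å at the end.

A: And what does H5 do on its way between C5 and O2?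

B: C5-H5 runs from 1.09 Å at the start to 1.33 Å at the transition state. At the saddle point H5-O2 is 1.32 Å, at the end 0.98 Å. At the saddle point the angle C5-H5-O2 comes to 167°.

A: What do the other contacts around Rh4 do meanwhile?

B: Rh4-O1 stands at 2.09 Å in the transition state, against 2.04 Å at the start and 2.17 Å at the end. Rh4-N3 moves from 2.13 Å through 2.13 Å in the transition state to 2.12 Å. The angle N3-Rh4-C5 moves from 77° at the saddle to 78° at the end. At the transition state the angle O1-Rh4-C5 comes to 100°.

A: What stands behind the energies?

B: OrbMol v2 aims to copy ωB97M-V/def2-TZVPD; a small network taught at this level on like steps corrected the electronic energies.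

A: Is anything left out of them?

B: Zero-point energy is not part of the electronic energies, while a hydrogen moves in this step. Values are gas-phase electronic energy, measured from the starting minimum. The path then makes a climb of 6.6 kcal/mol to the saddle point. The barrier rests on a single initial conformer.

A: Where does the path finish?

B: The second minimum sits 9.1 kcal/mol below the first. The end faces a return barrier of 15.7 kcal/mol.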